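`C[C:1](C)([N:4]=[C:3]=O)[C:2](=O)O`

Two methyl groups, a carboxylic acid group and an isocyanate group sit on one carbon, C1, in the reactant `C[C:1](C)([N:4]=[C:3]=O)[C:2](=O)O`, and the product of the step is `C[C:1]1(C)[C:3](=O)[N:4]1[C:2](=O)O`. This step is classed by the bonds that change in it: a carbon-carbon bond forms, a carbon-nitrogen bond forms, a carbon-carbon bond breaks and a carbon-nitrogen double bond becomes a single bond; the other members are steps that start from one molecule, taken from a public data set and computed anew, that share this pattern. The class takes in which changing bonds share an atom and leaves out all else in a structure; in size the members go up to 10 non-hydrogen atoms. The acid carbon C2 carries a carbonyl oxygen and a hydroxyl group, and its one link to the carbon skeleton is C1-C2. The isocyanate group is attached to C1 through N4; N4 is doubly bonded to C3, and C3 is doubly bonded to its oxygen atom. None of the carbons C1, C2 and C3 bears a hydrogen atom. In the step, C1-C2 breaks and C2-N4 forms, which moves the carboxylic acid group from C1 to N4. C1-C3 forms as well, and N4-C3 drops to a single bond. At the saddle point the reacting atoms C1, C2, N4 and C3 form a ring of four atoms. New in the product is a ring of three atoms, an aziridinone made of C1, C3 and N4: C1 bears the two methyl groups, C3 is a ring carbonyl carbon, and N4 bears the carboxylic acid group. Gas phase, electronic energies, barriers from the minimum at the reactant end of the path; the geometries come from B3LYP-D3(BJ)/def2-SVP. This step's barrier is 89.5 kcal/mol at B3LYP-D3(BJ)/def2-SVP and 88.4 kcal/mol at ωB97M-V/def2-TZVP: it moves by -1.1 kcal/mol. The class's own record, 101 steps computed alike: a median move of -0.3 kcal/mol, eight of ten from -3.8 kcal/mol to +4.2 kcal/mol: this step lies inside that span. The class's median move is small, -0.3 kcal/mol, so it is the allowance that counts; the barrier at ωB97M-V/def2-TZVP of a next step computed alike is estimated by its barrier at B3LYP-D3(BJ)/def2-SVP with the class's median added, give or take 4.5 kcal/mol: in the class itself that held for eight of ten or more of the steps. Left as it stands, this step's 89.5 kcal/mol at B3LYP-D3(BJ)/def2-SVP lies 1.1 kcal/mol from its barrier at ωB97M-V/def2-TZVP; with the median added the sum reads 89.2 kcal/mol and misses by 0.8 kcal/mol: within the allowance. The 101 steps counted include this step.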